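The bonds to make and to break can all be read from the labelled drawing: `Cl[C:8]#[N+:1][N-:5]c1ccccc1.COC[C:2]#[N:9]>>COC[c:2]1[n:5](-c2ccccc2)[n:1][c:8](Cl)[n:9]1`. One partner is a chain of three atoms, C8, N1 and N5, with C8 and N1 drawn as a triple bond, a formal positive charge on N1 and a formal negative charge on N5. C8 carries a chlorine atom and N5 carries a phenyl ring, while N1 stands between them and carries no group. The other partner is methoxyacetonitrile: C2 and N9 are the two atoms of its cyano group, N9 is the bare end, and C2 is joined to a methylene carbon that bears the methoxy group. Two bonds form, and each joins one partner to the other: the chlorine-bearing C8 bonds to N9, making C8-N9, and the phenyl-bearing N5 bonds to C2, making N5-C2. No bond breaks outright. C8-N1 and N9-C2, each drawn triple in its reactant, stop being triple bonds in the product. The two new bonds close a ring of five atoms, three of them nitrogen and two of them carbon, and the product carries no formal charges.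

A card (a summary in numbers, counted over reactions of one class) of this reaction's class rests on 55 reactions that we have computed ourselves; each is, as drawn, a 1,3-dipolar cycloaddition of a nitrile imine to a nitrile; all of them pair a nitrile imine with a nitrile whose cyano group stands on a saturated carbon or an aromatic ring, a cyanoformate ester, a carbamoyl cyanide, a sulfonyl cyanide, or an N,N-disubstituted cyanamide. All energies here are electronic, at ωB97M-V/def2-TZVP//B3LYP-D3(BJ)/def2-SVP in the gas phase, and a barrier is measured from the separated molecules. With 5.7 kcal/mol as their median, eight of ten of the card's barriers fall between 2.1 kcal/mol and 8.5 kcal/mol. On its own members, one left out at a time, the card's estimate errs by 2.3 kcal/mol on the mean and stays within two kcal/mol for 47% of them. The card's estimate for this reaction, made without it, comes to 5.8 kcal/mol. For this reaction the calculation gives a barrier of 5.0 kcal/mol. This reaction's barrier falls inside the span of eight of ten of the card's barriers. The estimate missed by 0.8 kcal/mol, too high; that is smaller than the card's mean error of 2.3 kcal/mol. At the saddle point, in eight of ten of the card's reactions C8-N9 measures between 1.96 Å and 2.38 Å; the card's estimate is 2.11 Å, the calculated length 2.13 Å; in eight of ten of the card's reactions N5-C2 measures between 2.14 Å and 2.70 Å; the card's estimate is 2.34 Å, the calculated length 2.36 Å. Of the two forming bonds, estimate and calculation have the same one as the longer: N5-C2.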